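At the reactant end of the path stands the open chain `CC[C:6]#[C:9][CH2:8][S:4][CH:3]=[CH2:5]`, with every bond as drawn. S4 carries two carbons: C3, which is double-bonded to the terminal methylene C5, and the methylene C8. C8 is attached to C9, and C9 is triple-bonded to C6, which bears the ethyl group. The step under discussion is `CC[C:6]#[C:9][CH2:8][S:4][CH:3]=[CH2:5]>>CC[C:6]([CH2:5][CH:3]=[S:4])=[C:9]=[CH2:8]`. As drawn, from left to right, this step is a propargyl Claisen-type [3,3]-sigmatropic rearrangement to an allene.

Setting the two sides against each other, C5-C6 forms and S4-C8 breaks. C3-S4 rises to a double bond, and C5-C3 drops to a single bond. C8-C9 rises to a double bond, and C9-C6, triple in the reactant, is drawn double in the product. In the product S4 is terminal and bonded to C3 alone, and C3 keeps C5 as its carbon neighbour. C6 carries the ethyl group, C5 and C9, and C9 links C6 to C8, now a terminal methylene. At the transition state the reacting atoms C5, C3, S4, C8, C9 and C6 form a ring of six atoms.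

Two conventions apply to all that comes next. Unless the sentence names something else, read every energy as electronic energy at B3LYP-D3(BJ)/def2-SVP in the gas phase and every barrier as measured from the minimum at the reactant end of the path. The bond orders are of Wiberg's kind, in the IAO basis and the charges are IAO charges.

The atoms to watch on the climb are C5 and C6, and S4 and C8. In the calculation, once 24% of the stretch of the path in which the bonds change lies behind, the electronic energy at B3LYP-D3(BJ)/def2-SVP in the gas phase has come to 13.5 kcal/mol above the minimum at the reactant end of the path; C5-C6 measures 2.48 Å (bond order 0.09), S4-C8 measures 2.02 Å (0.80).

Where does the transition state lie? The transition state lies at 49% of the stretch of the path in which the bonds change. How high is the climb to it? It comes to a 21.0 kcal/mol barrier in electronic energy above the minimum at the reactant end of the path at B3LYP-D3(BJ)/def2-SVP in the gas phase. Beside it stands a 27.1 kcal/mol barrier in electronic energy above the minimum at the reactant end of the path at ωB97M-V/def2-TZVP//B3LYP-D3(BJ)/def2-SVP in the gas phase.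

What share of the change in bond order has been made at that saddle point? In the computed structure, the two forming and breaking bonds have made 45% of their change in bond order at the transition state, on average: by that measure (under 40% early, over 60% late) it is central; where it lies on the way, in per cent of the stretch, is another measure. Along the path the bonds change in one stage.

On the other side of the transition state, C5-C6 and S4-C8 are again the bonds to look at. The calculation has it that once 76% of the stretch of the path in which the bonds change lies behind, the electronic energy at B3LYP-D3(BJ)/def2-SVP in the gas phase has come to 7.8 kcal/mol above the minimum at the reactant end of the path; C5-C6 measures 1.63 Å (bond order 0.86), S4-C8 measures 2.59 Å (0.13).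

The point at 76% of that stretch is not the path's end: its energy stands 14.5 kcal/mol above the minimum at the product end of the path. The step has a reaction energy that comes to -6.7 kcal/mol in electronic energy between the minima at the two ends of the path at B3LYP-D3(BJ)/def2-SVP in the gas phase.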